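Which way round does fluoropropyne add to this nitrone, and how do the two orientations compare?

Let us start with the drawings, before any energy comes into it. The nitrone is `COc1cccc(/[CH:9]=[N+:6](/C)[O-:1])c1`. Its carbon C9 carries a hydrogen and an aryl ring with a methoxy group, and C9 is double-bonded to N6. That nitrogen also carries a methyl group and the oxygen O1. The partner is `FC[C:4]#[CH:3]`. Its terminal carbon C3 carries a hydrogen, and its internal carbon C4 carries the fluoromethyl group.

Now look at what has to happen. One new bond must form at C9 and another at O1, and the alkyne offers two different carbons, so there is a fork. Here is the first branch, the path called substituted carbon at carbon: `COc1cccc(/[CH:9]=[N+:6](/C)[O-:1])c1.FC[C:4]#[CH:3]>>COc1cccc([C@@H:9]2[N:6](C)[O:1][CH:3]=[C:4]2CF)c1`. On it, C9-C4 and O1-C3 form. On the second branch, the path called substituted carbon at oxygen, C9-C3 and O1-C4 form, and the product is `COc1cccc([C@@H:9]2[CH:3]=[C:4](CF)[O:1][N:6]2C)c1`. Either way C9-N6 drops to a single bond. Either way a five-membered ring closes from O1, N6, C9 and the two alkyne carbons, with a carbon-carbon double bond left in it.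

What might one expect from the structures alone? The forecaster reasoned that the aryl-bearing C9 would bond more readily to the bare terminal carbon C3. The forecaster thought that this orientation would keep the fluoromethyl group beside the small oxygen and away from the aryl ring. The forecaster argued, probably mistakenly, that the weak pull of the fluoromethyl group would make C3 a little more receptive to C9; in the usual picture such a pull makes C3 more receptive to O1, the nitrone's nucleophilic end. The forecaster expected that the substituted carbon at oxygen path would have the lower barrier.

Now for the energies: here the level is ωB97M-V/def2-TZVP//B3LYP-D3(BJ)/def2-SVP in the gas phase, energies are told in electronic energy and a barrier is measured from the separated molecules, save where something else is named. The blind forecast that the substituted carbon at oxygen path would have the lower barrier does not hold: the barrier in electronic energy above the separated molecules at ωB97M-V/def2-TZVP//B3LYP-D3(BJ)/def2-SVP in the gas phase on the substituted carbon at carbon path, 11.8 kcal/mol, and that on the substituted carbon at oxygen path, 12.5 kcal/mol, are about the same.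

How wide is the gap between the two? The barrier in electronic energy above the separated molecules at ωB97M-V/def2-TZVP//B3LYP-D3(BJ)/def2-SVP in the gas phase of the substituted carbon at oxygen path and that of the substituted carbon at carbon path lie 0.7 kcal/mol apart, which counts as about the same. The substituted carbon at carbon path and the substituted carbon at oxygen path lie too close to name a winner.

What, then, do the two transition states look like? On each path the reacting atoms form a ring of five atoms there. For what comes next, by bond order is meant the Wiberg bond order in the IAO basis, by charge the IAO charge, at B3LYP-D3(BJ)/def2-SVP. Take the position along the path first: the transition state is early in both paths.

Turn next to the two forming bonds on the substituted carbon at carbon path, where O1-C3 and C9-C4 are about equally far along at the transition state of the substituted carbon at carbon path. Setting the paths side by side on this question, the synchronicity at the transition state of the substituted carbon at oxygen path, 0.89, is smaller than that at the transition state of the substituted carbon at carbon path, 0.95. For two further measures, the two paths are about the same in the mean share of their change in bond order that the two forming bonds have made and the charge on C9, all at the transition state.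

Now the charges on the atoms that take up the new bonds. The calculation has O1 with a charge of -0.42 e at the transition state of the substituted carbon at carbon path, C3 with a charge of -0.14 e and C4 with a charge of -0.12 e. Beside these stand O1 with a charge of -0.44 e at the transition state of the substituted carbon at oxygen path, C3 with a charge of -0.25 e and C4 with a charge of 0.01 e.

And the two products? The first ring comes with a reaction energy on the substituted carbon at carbon path of -49.2 kcal/mol in electronic energy between the separate, relaxed molecules of the two sides at ωB97M-V/def2-TZVP//B3LYP-D3(BJ)/def2-SVP in the gas phase. The second comes with a reaction energy on the substituted carbon at oxygen path of -48.2 kcal/mol in electronic energy between the separate, relaxed molecules of the two sides at ωB97M-V/def2-TZVP//B3LYP-D3(BJ)/def2-SVP in the gas phase.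

A final look at the two barriers: the barrier in electronic energy above the separated molecules at B3LYP-D3(BJ)/def2-SVP in the gas phase on the substituted carbon at oxygen path, 8.4 kcal/mol, is higher than that on the substituted carbon at carbon path, 6.9 kcal/mol.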